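The first thought on seeing `C[C:4](Br)=[CH2:2].Clc1ccc([C:7](=[O:5])[O:8][OH:9])cc1>>C[C@:4]1(Br)[CH2:2][O:9]1.Clc1ccc([C:7]([OH:5])=[O:8])cc1` is a question: how do the two ends of the alkene differ? As drawn, from left to right, this step is an epoxidation of an alkene by a peracid (the Prilezhaev reaction). Partner A is `[CH2:2]=[C:4](C)Br`, which bears C2 and C4, and partner B is `[O:5]=[C:7]([O:8][OH:9])c1ccc(Cl)cc1`, which bears H9, O5, C7, O8 and O9. C4 bears the methyl group and the bromine, and C2 is a methylene end. The bonds at stake can be read off the drawing: C2-O9, C4-O9 and H9-O5 form, while O9-O8 and O9-H9 break.

The forecaster reasoned that C4 would carry developing positive character better than C2. It argued that the lone pairs of the bromine could donate into the emerging electron deficiency. O9 should therefore lean toward C2. The forecaster expected C2-O9 to be the shorter of the two forming bonds to carbon and C4-O9 to be noticeably longer.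

The forecaster pictured both of these bonds as still long at the transition state. It expected O9-O8 to be only partly stretched and the hydrogen to have moved only part of the way. The forecaster concluded that the transition state would be central.

The height of the barrier called for a separate line of thought. The forecaster judged the alkene to be electron-poor. It reasoned that the bromine would withdraw density and slow an electrophilic oxygen transfer. The methyl group was thought to compensate only in part. The chlorine on the aryl ring should make the peracid slightly more electrophilic and should lower the barrier a little. The forecaster concluded that the barrier would lie somewhat above that of a simple alkyl-substituted alkene.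

What has to be known to test all this? The place of O9 comes first. The optimised structure has C2-O9 at 1.93 Å at the transition state. The forecast of 2.05 Å for C2-O9 is 0.12 Å longer than the calculated value and counts as a hit. At the other carbon, the same structure has C4-O9 at 2.26 Å. The forecast of 2.30 Å for C4-O9 is 0.04 Å longer than the calculated value and counts as a hit.

And the hydrogen, where does it stand? O9-H9 at the transition state, 1.01 Å, is shorter than H9-O5, 1.61 Å.

Distances are one measure, so how much bonding stands behind them? The bond orders are of Wiberg's kind, in the IAO basis and the charges are IAO charges, at B3LYP-D3(BJ)/def2-SVP. The two contacts to carbon carry a bond order of 0.39 for C2-O9 at the transition state and a bond order of 0.21 for C4-O9. What remains of the bonds that break? The structure retains a bond order of 0.50 for O9-O8 and a bond order of 0.71 for O9-H9.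

How far has each bond come on its own scale? C2-O9 stands at 43% of its change in bond order, and C4-O9 stands at 22% of its change in bond order. O9-O8 stands at 49% of its change in bond order, and O9-H9 stands at 10% of its change in bond order. H9-O5 stands at 15% of its change in bond order. Taking the bonds as a group, the several forming and breaking bonds have made 28% of their change in bond order on average. How evenly have they moved? The structure has a synchronicity of 0.67 at the transition state.

Now the look of the transition state as a whole. The blind forecast that the transition state would be central does not hold: the transition state is early. How does the path run? Along the path the bonds change in one stage, and along the path C4-O9 lags behind C2-O9.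

That leaves the energies, and their terms must be fixed beforehand: the level is PBE0-D3(BJ)/def2-TZVP//B3LYP-D3(BJ)/def2-SVP in the gas phase, the energies are given in electronic energy and a barrier is counted from the complex of the two partners, unless something else is named. What does reaching the transition-state shape cost each partner? The electronic distortion energy of partner A at B3LYP-D3(BJ)/def2-SVP in the gas phase, 2.2 kcal/mol, is smaller than that of partner B, 28.2 kcal/mol. What passes between the two once they are distorted? The calculation gives an electronic interaction energy of -16.4 kcal/mol between the two distorted partners at the transition state at B3LYP-D3(BJ)/def2-SVP in the gas phase. Which pairing of frontier orbitals lies closer? The gap from the HOMO of partner A to the LUMO of partner B at B3LYP-D3(BJ)/def2-SVP, 4.8 eV, is smaller than the gap from the HOMO of partner B to the LUMO of partner A at B3LYP-D3(BJ)/def2-SVP, 7.2 eV. And what separates the two ends of the step? The path spans a reaction energy of -58.3 kcal/mol at PBE0-D3(BJ)/def2-TZVP//B3LYP-D3(BJ)/def2-SVP in the gas phase, in electronic energy, between the minima at the two ends of the path.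

How high, then, is the climb? One computed answer is a barrier of 13.9 kcal/mol at B3LYP-D3(BJ)/def2-SVP in the gas phase, in electronic energy, above the separated molecules. The other is a barrier of 21.9 kcal/mol at PBE0-D3(BJ)/def2-TZVP//B3LYP-D3(BJ)/def2-SVP in the gas phase, in electronic energy, above the complex of the two partners. The blind forecast of 18.0 kcal/mol for the barrier in electronic energy above the complex of the two partners at PBE0-D3(BJ)/def2-TZVP//B3LYP-D3(BJ)/def2-SVP in the gas phase lies 3.9 kcal/mol under the calculated value.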